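`C[C:2](O[CH2:5]O)=[C:3](C)[CH3:9]`

I start with the ring in which the bonds change. At the saddle point the reacting atoms form a ring of six atoms. I walk round it: H5, C5, C2, C3, C9, H9, and back to H5. The starting molecule is `C[C:2](O[CH2:5]O)=[C:3](C)[CH3:9]`. C5 sits between two oxygens and carries H5. C9 is a methyl carbon on C3 and carries H9. C2 and C3 share the double bond.

Now the changes, one at a time. C5-H5 breaks. C9-H9 breaks. H5-H9 forms, and that pair leaves as `[H][H]`. C5-C2 forms. C5 and C2 are already joined through the ether oxygen, so a three-membered ring closes in the product. C2-C3 drops to a single bond. C9-C3 rises to a double bond. What remains is `C=C(C)C1(C)OC1O`. The bookkeeping is done.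

How high is the barrier for this step? And how does the number differ from level to level, when the structures stay as they are? I need a convention for that: the level is B3LYP-D3(BJ)/def2-SVP in the gas phase and the energies are given in electronic energy, unless something else is named; a barrier is counted from the minimum at the reactant end of the path.

I take the geometry's own level to begin. The computed saddle point stands at a barrier of 94.1 kcal/mol in electronic energy above the minimum at the reactant end of the path at B3LYP-D3(BJ)/def2-SVP in the gas phase. For the energy across the step, the calculation has a reaction energy of 38.3 kcal/mol in electronic energy between the minima at the two ends of the path at B3LYP-D3(BJ)/def2-SVP in the gas phase.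

Next I turn to the second name in the row. That single point comes out as a barrier of 97.2 kcal/mol in electronic energy above the minimum at the reactant end of the path at B3LYP/def2-SVP//B3LYP-D3(BJ)/def2-SVP in the gas phase. What separates these two names is one term: at B3LYP-D3(BJ)/def2-SVP, in electronic energy, the D3(BJ) dispersion term lowers the barrier, counted from the minimum at the reactant end of the path, by 3.1 kcal/mol. The two ends of the path are then separated by a reaction energy of 38.4 kcal/mol in electronic energy between the minima at the two ends of the path at B3LYP/def2-SVP//B3LYP-D3(BJ)/def2-SVP in the gas phase.

One level is left to go through. It yields a barrier of 97.9 kcal/mol in electronic energy above the minimum at the reactant end of the path at ωB97M-V/def2-TZVP//B3LYP-D3(BJ)/def2-SVP in the gas phase. For the ends of the path I note a reaction energy of 35.7 kcal/mol in electronic energy between the minima at the two ends of the path at ωB97M-V/def2-TZVP//B3LYP-D3(BJ)/def2-SVP in the gas phase. As for the shift, set against B3LYP-D3(BJ)/def2-SVP, ωB97M-V/def2-TZVP//B3LYP-D3(BJ)/def2-SVP raises the barrier, counted from the minimum at the reactant end of the path, by 3.8 kcal/mol, both in electronic energy in the gas phase.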